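In `[CH2:3]=[O+:9][O-:2].CO/[CH:8]=[CH:6]\C>>CO[C@H:8]1[CH2:3][O:9][O:2][C@H:6]1C`, C3-C8 and O2-C6 are the bonds to be made, while C3-O9 drops to a single bond and C8-C6 drops to a single bond. The step drawn here, read from left to right, is a 1,3-dipolar cycloaddition of a carbonyl oxide to an alkene. The carbonyl oxide is a chain of three atoms: C3, a methylene end with two hydrogens, is double-bonded to O9, which bears the formal positive charge, and O9 is bonded to O2, the terminal oxygen with the formal negative charge. The alkene partner is an enol ether: C8 carries the methoxy group and one hydrogen, C6 carries the methyl group and one hydrogen, and these two groups are drawn cis across C8-C6. The product is a five-membered cyclic peroxide without formal charges, its ring running C3, O9, O2, C6, C8. Both C8 and C6 are drawn as stereocentres. A reaction energy is the difference between the separate, relaxed molecules of the two sides; the two levels differ in how the energy is computed, not in the structures: the geometries are those of B3LYP-D3(BJ)/def2-SVP; the energies are electronic, in the gas phase. For this step the calculation gives a reaction energy of -61.1 kcal/mol at B3LYP/def2-SVP and of -65.8 kcal/mol at B3LYP-D3(BJ)/def2-SVP: the reaction energy shifts by -4.7 kcal/mol. Over 241 counted steps of this class, shifts run from -6.5 kcal/mol to -4.5 kcal/mol in eight cases of ten, with a median of -5.2 kcal/mol; among those counted, this step lies inside that span. With a further step of this class in hand, the reaction energy at B3LYP-D3(BJ)/def2-SVP is estimated as the one at B3LYP/def2-SVP less 5.2 kcal/mol, usually to within 1.3 kcal/mol, that span's farthest reach from its median; the margin is on the shift between the two levels alone, not on how accurate either level is. Applied to this step, the rule turns -61.1 kcal/mol into -66.3 kcal/mol (less 5.2 kcal/mol), against -65.8 kcal/mol at B3LYP-D3(BJ)/def2-SVP; the difference, 0.5 kcal/mol, is inside the margin.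

How often such an estimate holds was counted on some computed cases of the class; for further cases it may hold less often.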